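`COC(=O)[C:8](C)=[N+:3]=[N-:5].CCCC[C:6]#[CH:2]`

Notes for later. C8-C2 and N5-C6 have to be made here, and no bond in the drawing breaks outright: `COC(=O)[C:8](C)=[N+:3]=[N-:5].CCCC[C:6]#[CH:2]>>CCCC[C:6]1=[CH:2][C@@:8](C)(C(=O)OC)[N:3]=[N:5]1`. C8-N3 drops to a single bond. C2-C6 goes from the triple bond of the alkyne to the double bond of the ring. N3-N5 is drawn double on both sides.

As drawn, from left to right, this step is a 1,3-dipolar cycloaddition of a diazo compound to an alkyne.

Reading the partners one at a time. In `COC(=O)[C:8](C)=[N+:3]=[N-:5]`, C8 holds a methyl group and the ester group, and it is double-bonded to N3. N3 carries the formal positive charge, and N5, at the end of the chain, carries the formal negative one. In `CCCC[C:6]#[CH:2]`, C2 is the terminal carbon with its hydrogen, and C6 holds the butyl chain.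

The product as drawn, `CCCC[C:6]1=[CH:2][C@@:8](C)(C(=O)OC)[N:3]=[N:5]1`, has a ring of five atoms. In it, C8 is bonded to C2 and N3, N5 is bonded to N3 and C6, and C2 is bonded to C6. C8 keeps its methyl group and its ester group, so it becomes a ring carbon with four different neighbours. C6 keeps the butyl chain, and C2 keeps its hydrogen.

Open from here: where on the path does the transition state lie, how high is it, and how far have the forming bonds come there?

Ground rules for the numbers: energies are given in electronic energy at B3LYP-D3(BJ)/def2-SVP in the gas phase and a barrier is counted from the complex of the two partners, unless something else is named. Also, the bond orders are of Wiberg's kind, in the IAO basis. C8, C2, N5 and C6 are the atoms to watch.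

Where does the transition state lie? The transition state is reached at 32% of the stretch of the path in which the bonds change. Looking at C8 with C2 and N5 with C6, the point at 32% of the stretch of the path in which the bonds change has an electronic energy at B3LYP-D3(BJ)/def2-SVP in the gas phase of 21.8 kcal/mol above the complex of the two partners, with 2.20 Å for C8-C2 (bond order 0.31), 2.28 Å for N5-C6 (0.27).

How high is the barrier? The climb comes out as a barrier of 21.8 kcal/mol at B3LYP-D3(BJ)/def2-SVP in the gas phase, in electronic energy, above the complex of the two partners, and beside it stands a barrier of 23.3 kcal/mol at ωB97M-V/def2-TZVP//B3LYP-D3(BJ)/def2-SVP in the gas phase, in electronic energy, above the complex of the two partners.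

How far have the two forming bonds come at the transition state? At the transition state the two forming bonds stand, on average, at 28% of their change in bond order; under 40% counts as early and over 60% as late, so it is early; the per cent of the stretch measures something else, the place on the way.

The path runs in one stage.

Turning back to C8-C2 and N5-C6, the point at 100% of the stretch of the path in which the bonds change has an electronic energy at B3LYP-D3(BJ)/def2-SVP in the gas phase of 32.6 kcal/mol below the complex of the two partners, with 1.55 Å for C8-C2 (bond order 0.97), 1.53 Å for N5-C6 (1.00).

The point at 100% of that stretch is not the path's end: its energy stands 6.2 kcal/mol above the minimum at the product end of the path. For the whole step the calculation gives a reaction energy of -38.8 kcal/mol at B3LYP-D3(BJ)/def2-SVP in the gas phase, in electronic energy, between the minima at the two ends of the path.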